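Notes on this step, starting at the reactant end of the path. The reaction as drawn: `C[N:2](C)[C:5][CH2:3]C1CCCC1>>C[N:2](C)/[CH:5]=[CH:3]\C1CCCC1`. On the left, `C[N:2](C)[C:5][CH2:3]C1CCCC1`, C5 carries two bonds, one to N2 and one to C3, and no hydrogen at all. N2 carries two methyl groups besides C5. C3 holds H3, one other hydrogen, C5, and one carbon of a five-membered ring. That ring is a plain cyclopentyl group, and none of its atoms has a label. On the right, `C[N:2](C)/[CH:5]=[CH:3]\C1CCCC1`, the former H3 sits on C5, C3 keeps the other hydrogen and the ring, and C3 and C5 are joined by a double bond. N2 stays on C5 with both methyl groups. Reading across the two sides, H3-C3 breaks, H3-C5 forms, and C3-C5 rises to a double bond. One hydrogen moves from one carbon to the neighbouring carbon, and no other atom changes its partners.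

The step drawn here, read from left to right, is a 1,2-shift of hydrogen in a singlet carbene.

Three things stay open from the drawing alone: where on the path the transition state lies, how high it stands, and how much energy separates the two ends. The conventions for these notes go down here. What follows is electronic energy at B3LYP-D3(BJ)/def2-SVP in the gas phase wherever nothing else is named, with each barrier counted from the minimum at the reactant end of the path. Bond orders are Wiberg bond orders in the IAO basis.

Now the atoms to watch are H3, C3 and C5, with H3 bonded to C3 on the left and to C5 on the right. 27% into the stretch of the path in which the bonds change, the electronic energy at B3LYP-D3(BJ)/def2-SVP in the gas phase stands at 21.3 kcal/mol above the minimum at the reactant end of the path; H3-C5 is 1.52 Å long (bond order 0.17), H3-C3 is 1.18 Å long (0.73).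

Where along the way of H3 from C3 to C5 does the transition state lie? The transition state lies at 53% of the stretch of the path in which the bonds change.

And at that point, how long are H3-C5 and H3-C3, and what are their bond orders? 53% into the stretch of the path in which the bonds change, the electronic energy at B3LYP-D3(BJ)/def2-SVP in the gas phase stands at 30.0 kcal/mol above the minimum at the reactant end of the path; H3-C5 is 1.31 Å long (bond order 0.46), H3-C3 is 1.35 Å long (0.44).

The point at 53% of that stretch is not the path's end: its energy stands 62.5 kcal/mol above the minimum at the product end of the path. The step comes with a reaction energy in electronic energy between the minima at the two ends of the path at B3LYP-D3(BJ)/def2-SVP in the gas phase that comes to -32.5 kcal/mol.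

How high does the transition state stand above the reactant end? The calculation gives a barrier of 30.0 kcal/mol in electronic energy above the minimum at the reactant end of the path at B3LYP-D3(BJ)/def2-SVP in the gas phase. Right beside it stands a barrier of 32.2 kcal/mol in electronic energy above the minimum at the reactant end of the path at ωB97M-V/def2-TZVP//B3LYP-D3(BJ)/def2-SVP in the gas phase.

How far have the bond changes come at the transition state? Judged by how far the bond changes have come at the transition state, 50% on average (under 40% early, over 60% late), the transition state is central; the per cent of the stretch says where it lies on the way, which is another measure. The path has a single stage.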